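Look at the two molecules before anything else. The first, `[CH2:6]=[C:7](Br)[CH:1]=[O:8]`, is a chain of four reacting atoms: a methylene end C6, then C7, which carries the bromine, then the aldehyde carbon C1 and its oxygen O8. The second, `[CH:4]1=[CH:5]OCC1`, is a five-membered ring holding one oxygen and one double bond, C5-C4. Read the labels with care: C5 is the alkene carbon bonded to the ring oxygen, and C4 is its neighbour, bonded to a ring methylene group. The product is `BrC1=CO[C@@H]2CCO[C@@H]2C1`.

Which bonds must change? C6-C5 forms and O8-C4 forms, so a new six-membered ring closes onto the old five-membered one. Inside the chain, C6-C7 drops to a single bond, C1-O8 drops to a single bond, and C7-C1 rises to a double bond. In the other partner, C5-C4 drops to a single bond. The reacting atoms form a ring of six at the transition state, and the arrangement is endo.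

What would you say with only these drawings in hand? A forecaster reasoned that the ring oxygen would push electron density onto one alkene carbon. It thought the methylene end would be the electrophilic terminus, since bromine and the carbonyl group should pull density away from it. The forecaster therefore expected C6-C5 to change before O8-C4. It reasoned, mistakenly, that the ring oxygen would steady a developing positive charge at the other alkene carbon, C4, so that the second bond could wait; in fact that oxygen steadies a positive charge at C5 and makes C4 the nucleophilic carbon. The forecaster expected no intermediate, with both bonds closing in one stage. It judged that the reaction should release energy and that the transition state would be early. The forecaster argued that the two partners should suit each other well, so that the barrier should be easy to cross.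

Now walk the path. Two conventions come ahead of the numbers: barriers are counted from the complex of the two partners; unless something else is named they are given in electronic energy, in the gas phase, at B3LYP-D3(BJ)/def2-SVP. Also, bond orders are Wiberg bond orders in the IAO basis and charges are IAO charges.

Where do the two forming bonds stand on the climb? Keep your eye on both gaps: 24% into the stretch of the path in which the bonds change, the electronic energy at B3LYP-D3(BJ)/def2-SVP in the gas phase stands at 20.0 kcal/mol above the complex of the two partners; C6-C5 is 2.27 Å long (bond order 0.19), O8-C4 is 2.38 Å long (0.11).

How high is the top? The calculation finds a barrier in electronic energy above the complex of the two partners at B3LYP-D3(BJ)/def2-SVP in the gas phase that comes to 25.2 kcal/mol. On the same geometry the second method yields a barrier in electronic energy above the complex of the two partners at ωB97M-V/def2-TZVP//B3LYP-D3(BJ)/def2-SVP in the gas phase that comes to 30.3 kcal/mol. As to that height, the blind forecast of 15.0 kcal/mol for the barrier in electronic energy above the complex of the two partners at B3LYP-D3(BJ)/def2-SVP in the gas phase was 10.2 kcal/mol too low.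

And where on the path does this top sit? The blind forecast that the transition state would be early holds: judged by how far the bond changes have come, the transition state is early.

Next, look at the same two gaps beyond the summit: 76% into the stretch of the path in which the bonds change, the electronic energy at B3LYP-D3(BJ)/def2-SVP in the gas phase stands at 8.2 kcal/mol above the complex of the two partners; C6-C5 is 1.62 Å long (bond order 0.90), O8-C4 is 1.93 Å long (0.65).

Is there any stop on the way? On the shape of the path, the blind forecast that the path would run in one stage holds: the path runs in one stage.

That leaves the sequence of the two new bonds: the forecast that C6-C5 would change before O8-C4 along the path has the numbers leaning in its favour: they put C6-C5 ahead, though not by enough on every measure for a firm call.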